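`[CH2:4]=[NH+:3][CH2-:8].C[C:1](Oc1ccccc1)=[CH2:7]`

Good morning, everyone; start with the ring of five atoms in which the bonds change: C4, N3, C8, C1 and C7. Here is the reaction as drawn: `[CH2:4]=[NH+:3][CH2-:8].C[C:1](Oc1ccccc1)=[CH2:7]>>C[C@@:1]1(Oc2ccccc2)[CH2:8][NH:3][CH2:4][CH2:7]1`.

Pull it apart into its two partners. On one side you have `[CH2:4]=[NH+:3][CH2-:8]`, where C4 is double-bonded to N3 and N3 is bonded to C8, with a formal positive charge on N3 and a formal negative charge on C8. On the other side you have `C[C:1](Oc1ccccc1)=[CH2:7]`, where C1 and C7 share a double bond, C1 carries a methyl group and a phenoxy group, and C7 is a methylene end.

Now read across to `C[C@@:1]1(Oc2ccccc2)[CH2:8][NH:3][CH2:4][CH2:7]1`. Two bonds form, C4-C7 and C8-C1, and you can trace the new ring through C1, C8, N3, C4 and C7. C4-N3 drops to a single bond, and so does C7-C1. The step drawn here, read from left to right, is a 1,3-dipolar cycloaddition of an azomethine ylide to an alkene.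

Let us fix the ground rules for the numbers. The setting, unless another is named: electronic energy, B3LYP-D3(BJ)/def2-SVP, the gas phase, with a barrier measured from the complex of the two partners. Bond orders are Wiberg bond orders in the IAO basis and charges are IAO charges.

Now put your eye on C4-C7 and C8-C1: once 25% of the stretch of the path in which the bonds change lies behind, the electronic energy at B3LYP-D3(BJ)/def2-SVP in the gas phase has come to 3.7 kcal/mol above the complex of the two partners; C4-C7 measures 2.68 Å (bond order 0.12), C8-C1 measures 2.67 Å (0.11).

How high is the transition state? The calculation gives a barrier of 5.0 kcal/mol at B3LYP-D3(BJ)/def2-SVP in the gas phase, in electronic energy, above the complex of the two partners. Right beside it stands a barrier of 6.5 kcal/mol at ωB97M-V/def2-TZVP//B3LYP-D3(BJ)/def2-SVP in the gas phase, in electronic energy, above the complex of the two partners.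

Where does the transition state lie? 43% of the stretch of the path in which the bonds change lies before the transition state.

How far have the two forming bonds come at that point? At the transition state the two forming bonds stand, on average, at 25% of their change in bond order; under 40% counts as early and over 60% as late, so it is early; the per cent of the stretch measures something else, the place on the way.

Which of C4-C7 and C8-C1 has come further there? C4-C7 and C8-C1 are about equally far along at the transition state.

And across the path, do you see these two bonds change together or one after the other? Along the path C4-C7 and C8-C1 change together. In numbers, C4-C7 has made half of its change by 58% of the stretch of the path in which the bonds change, and C8-C1 has made half of its change by 60% of that stretch. The path has a single stage.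

Now come back to C4-C7 and C8-C1 and read them once more: once 98% of the stretch of the path in which the bonds change lies behind, the electronic energy at B3LYP-D3(BJ)/def2-SVP in the gas phase has come to 44.7 kcal/mol below the complex of the two partners; C4-C7 measures 1.70 Å (bond order 0.94), C8-C1 measures 1.74 Å (0.88). At 98% of that stretch the path is not yet at its end: the energy there lies 13.7 kcal/mol above the minimum at the product end of the path. The step comes out with a -58.4 kcal/mol reaction energy at B3LYP-D3(BJ)/def2-SVP in the gas phase, in electronic energy, between the minima at the two ends of the path. For steps of this kind the more reliable ωB97M-V/def2-TZVP puts the reaction energy about 9 kcal/mol lower than B3LYP-D3(BJ)/def2-SVP does, which would make it about -67 kcal/mol for this step.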